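`C[C:8](C)=[N+:7](C(F)F)[B-:6](F)(F)[CH2:2][CH:1]=[CH2:3]>>C[C:8](C)([CH2:3][CH:1]=[CH2:2])[N:7](C(F)F)[B:6](F)F`

`C[N+:7]([B-:6](F)(F)[CH2:2][CH:1]=[CH2:3])=[C:8](C)C>>C[N:7]([B:6](F)F)[C:8](C)(C)[CH2:3][CH:1]=[CH2:2]`

The two reactions shown share their class: either one, taken from left to right as drawn, is a transfer of the allyl group from boron to the imine carbon within the adduct of an allylborane with an imine, over a ring of six, giving an aminoborane.

The one change between the two structures is the group on N7: the difluoromethyl member carries difluoromethyl there, the methyl member carries methyl. On the left-hand side of each reaction stands one molecule, with N7 joined to B6 and double-bonded to C8, which bears two methyl groups of its own. N7 carries the positive formal charge and B6 the negative one. B6 holds two fluorines and the allyl chain, attached through C2, with the double bond between C1 and C3. On the right-hand side stands one uncharged molecule: B6 has two fluorines and N7 as its neighbours, and the allyl chain sits on C8 through its other end, C3. For both members the new bond is C3-C8 and the lost bond is C2-B6. Within the chain, C3-C1 drops to a single bond and C1-C2 rises to a double bond. N7-C8 drops to a single bond as well. The changed group sits on N7 on both sides, an atom whose bond to C8 changes, and it is next to B6 and C8, the atoms of the lost and the new bond.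

The four reaction energies are electronic energies, computed at B3LYP-D3(BJ)/def2-SVP; reaction energies are ranked with their signs, the more negative being the lower, and not ranked at 1.0 kcal/mol or less apart; for both members the reaction energy is taken between the reactant and the product, each at its lowest located minimum, right-hand side less left-hand side; in the solvent model no structure is relaxed again: reactants and products stand as optimised in the gas phase.

In the gas phase the reaction energy of the difluoromethyl member is -20.5 kcal/mol and that of the methyl member -13.4 kcal/mol; the difference comes to 7.1 kcal/mol, and the lower value belongs to the difluoromethyl member.

The difluoromethyl member's reaction energy in a conductor-like polarizable continuum model of toluene amounts to -18.0 kcal/mol, the methyl member's to -9.7 kcal/mol; the two differ by 8.3 kcal/mol, with the difluoromethyl member the lower.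

Run the methyl member's reaction forwards and the difluoromethyl member's backwards, on paper: the energy of that exchange is the methyl member's reaction energy less the difluoromethyl member's.

From the gas phase to the conductor-like model of toluene, +2.5 kcal/mol is the shift of the difluoromethyl member's reaction energy and +3.7 kcal/mol that of the methyl member's: the difference goes from +7.1 kcal/mol to +8.3 kcal/mol, a change of 1.2 kcal/mol.

From 134 reactions of this class 182 pairs were formed and counted: 0.3 kcal/mol is the median size of a difference's change, 3.0 kcal/mol that of a reaction energy's shift; in eight pairs out of ten the change is 0.6 kcal/mol or less; a lower member can be named in the gas phase in 102 pairs: in the conductor-like model of toluene the same member is lower in 95, the other in none, and the call is too close in 7; this pair is one of the pairs counted for the class.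

If a pair is a new one of this class, take the difference as it stands in the gas phase and use that value in the conductor-like model of toluene: eight pairs out of ten stay within 0.6 kcal/mol; the ranking is kept in 95 of 102 ranked pairs; a difference changes by 0.3 kcal/mol in the median, a reaction energy on its own shifts by 3.0 kcal/mol: at least twice as much; whether the continuum model is right in itself, these counts do not say.

Held against that rule, this pair's difference changes by 1.2 kcal/mol, outside the rule's 0.6 kcal/mol; the ranking is the same both times: the difluoromethyl member lies lower in the gas phase and in the conductor-like model of toluene.

How often such an estimate holds was counted on some computed cases of the class; for further cases it may hold less often.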